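`C/[N+:9]([CH2-:8])=[CH:5]\C#N.C[CH:2]=[CH2:1]>>C[N:9]1[CH2:8][C@@H:2](C)[CH2:1][C@@H:5]1C#N`

`C/[N+:9]([CH2-:8])=[CH:5]\C#N.C1CC1[CH:2]=[CH2:1]>>C[N:9]1[CH2:8][C@H:2](C2CC2)[CH2:1][C@H:5]1C#N`

The pair shown is made of two reactions of a single class: each time, from left to right as drawn, a 1,3-dipolar cycloaddition of an azomethine ylide to an alkene.

The single change between the two structures sits on the alkene: the methyl member has a methyl group on C2, the cyclopropyl member a cyclopropyl group there. In both members the left-hand side holds two molecules. One is the same azomethine ylide, with a formal negative charge on C8, a formal positive charge on N9 and a cyano group on C5. The other is the alkene, with its double bond C1-C2. The right-hand side of each reaction is a single molecule, a saturated five-membered ring that holds one nitrogen and carries no formal charges. The ring runs N9, C8, C2, C1, C5 and back to N9. It has two bonds that the left-hand side lacks: C5-C1 and C8-C2. No link between two atoms is gone, but C1-C2 drops to a single bond, and the double bond from the nitrogen to the carbon bearing the cyano group is single on the right-hand side as well. The changed group sits on C2 on both sides, on an atom whose bonds change: on the left-hand side a carbon of the double bond, on the right-hand side a ring carbon bonded to C8 and C1.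

The structures of reactants and products were optimised once, in the gas phase, and both media use them; only the medium changes; the reaction energies stay electronic and at B3LYP-D3(BJ)/def2-SVP; for both members the reaction energy is taken between the separate, relaxed molecules of the two sides, right-hand side less left-hand side; which member has the lower, that is the more negative, reaction energy is said only for differences above 1.0 kcal/mol.

For the reaction energy in the gas phase the calculation returns -56.7 kcal/mol for the methyl member and -55.8 kcal/mol for the cyclopropyl member: a difference of 0.9 kcal/mol, too close to call.

The methyl member has a reaction energy of -52.2 kcal/mol in a conductor-like polarizable continuum model of acetonitrile, the cyclopropyl member one of -51.1 kcal/mol; the methyl member's reaction energy is the lower of the two, by 1.1 kcal/mol.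

Run the cyclopropyl member's reaction forwards and the methyl member's backwards, on paper: the energy of that exchange is the cyclopropyl member's reaction energy less the methyl member's.

The methyl member's reaction energy shifts by +4.5 kcal/mol between the gas phase and the conductor-like model of acetonitrile; the cyclopropyl member's shifts by +4.7 kcal/mol: the difference goes from +0.9 kcal/mol to +1.1 kcal/mol, a change of 0.2 kcal/mol.

The count for this class covers 381 pairs built from 354 reactions: the median sizes are 4.3 kcal/mol for the shift of a reaction energy and 0.5 kcal/mol for the change of a difference; in eight pairs out of ten the change stays at 1.0 kcal/mol or less; for the 298 pairs that can be ranked in the gas phase, the ranking in the conductor-like model of acetonitrile is the same in 280, reversed in none and too close to call in 18; this pair is one of the pairs counted for the class.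

For a pair of the class that was not counted, take the difference as it stands in the gas phase and use that value in the conductor-like model of acetonitrile: eight pairs out of ten stay within 1.0 kcal/mol; in 280 of the 298 ranked pairs the lower member stays the same; one reaction energy alone shifts by 4.3 kcal/mol in the median, at least double the 0.5 kcal/mol of a difference; the accuracy of the continuum model is not what these counts test.

Held against that rule, this pair's difference changes by 0.2 kcal/mol, within the rule's 1.0 kcal/mol; and a ranking is possible in the conductor-like model of acetonitrile (the methyl member lower) but not in the gas phase.

How often such an estimate holds was counted on some computed cases of the class; for further cases it may hold less often.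

On the same geometries the more reliable ωB97M-V/def2-TZVP gives gas-phase reaction energies of -64.1 kcal/mol for the methyl member and -63.7 kcal/mol for the cyclopropyl member.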